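On seeing the two structures, the forecaster thought of a three-atom unit closing onto a triple bond in one transition state. What has to be known before that thought can be followed? Which molecule carries which atoms: partner A is `[H]/[N:3]=[NH+:5]\[CH-:1]C`, which bears C1, N3 and N5, and partner B is `[CH:8]#[C:7]C`, which bears C7 and C8. As drawn, C1 bears a formal negative charge and N5, which joins C1 to N3, a formal positive one. The labelled reaction is `[H]/[N:3]=[NH+:5]\[CH-:1]C.C[C:7]#[CH:8]>>C[C:7]1=[CH:8][CH:1](C)[NH:5][NH:3]1`. Two new bonds are needed, C1-C8 forms and N3-C7 forms, and with them the ring of five atoms closes. In the drawn structures the triple bond C7-C8 becomes the ring double bond, and the double bond N3-N5 becomes a single bond.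

How high would the climb be? The forecaster reasoned that partner A, with its carbanionic end, should be a high-energy and very nucleophilic species, so that it expected an easy reaction on that side. It reasoned that an alkyne without activating groups should be only a middling partner, and that the methyl group on C7 should push up its empty orbital somewhat. From these two considerations the forecaster concluded on a value for the barrier above the separated molecules.

How long would the two new bonds be at the saddle point? The forecaster mistakenly argued that the carbon end of partner A should carry the bigger share of the filled orbital, a share that in an azomethine imine such as this lies on the end nitrogen, N3; it also argued that C8 should carry the bigger share of the alkyne's empty orbital. It therefore expected the carbon-carbon contact to be the shorter of the two and the nitrogen-carbon contact the longer.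

Where on the path would the saddle point lie? The forecaster reasoned that an energetic three-atom unit and a triple bond should be traded for two strong single bonds with a large release of energy. It expected an early transition state for that reason, with both new bonds still long.

Now to what the calculation gives. The first thing to know is the number of stages: the path has a single stage. The next is the geometry of the saddle point, and the calculation gives lengths of 2.29 Å for C1-C8 and 2.34 Å for N3-C7 at the transition state. For reference, the finished ring has a C1-C8 distance of 1.52 Å at the product end of the path and an N3-C7 distance of 1.42 Å.

A length alone says nothing about how much bonding is there, and for that a convention is needed: the charges are IAO charges and the bond orders are of Wiberg's kind, in the IAO basis, at B3LYP-D3(BJ)/def2-SVP. On that footing, the bond order of C1-C8 at the transition state, 0.29, and that of N3-C7, 0.27, are about the same. As a measure of position on the path, the two forming bonds have made 27% of their change in bond order on average at the transition state. The alkyne keeps a C7-C8 bond order of 2.56.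

Which way do the electrons move? The orbital energies speak to this: the gap from the HOMO of partner B to the LUMO of partner A at B3LYP-D3(BJ)/def2-SVP, 7.2 eV, is larger than the gap from the HOMO of partner A to the LUMO of partner B at B3LYP-D3(BJ)/def2-SVP, 6.4 eV. The charges speak to it as well: partner A has given up 0.10 e of charge at the transition state.

Only now does the energy come in, and it needs its own convention: barriers are counted from the separated molecules; unless something else is named they are given in electronic energy, in the gas phase, at ωB97M-V/def2-TZVP//B3LYP-D3(BJ)/def2-SVP. The calculation gives a 10.4 kcal/mol barrier in electronic energy above the separated molecules at ωB97M-V/def2-TZVP//B3LYP-D3(BJ)/def2-SVP in the gas phase. How much hangs on the functional? The same saddle point gives a barrier in electronic energy above the separated molecules in the gas phase of 6.7 kcal/mol at B3LYP-D3(BJ)/def2-SVP, 11.1 kcal/mol at M06-2X/def2-TZVP and 10.4 kcal/mol at ωB97M-V/def2-TZVP.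

That leaves the comparison, item by item. On the barrier: the blind forecast of 11.0 kcal/mol for the barrier in electronic energy above the separated molecules at ωB97M-V/def2-TZVP//B3LYP-D3(BJ)/def2-SVP in the gas phase came out 0.6 kcal/mol too high, which counts as a hit. On the carbon-carbon contact: the blind forecast of 2.20 Å for C1-C8 at the transition state came out 0.09 Å too short, which counts as a hit. On the nitrogen-carbon contact: the forecast of 2.45 Å for N3-C7 came out 0.11 Å too long, which counts as a hit. On the position of the saddle point: the blind forecast that the transition state would be early holds: the saddle point is early.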